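`CC[N:3]=[N+:8]=[N-:5].c1cncc(C[C:7]#[CH:9])c1>>CC[n:3]1[n:8][n:5][cH:9][c:7]1Cc1cccnc1`

`C=C[N:3]=[N+:8]=[N-:5].c1cncc(C[C:7]#[CH:9])c1>>C=C[n:3]1[n:8][n:5][cH:9][c:7]1Cc1cccnc1`

The two reactions shown share their class: either one, taken from left to right as drawn, is a 1,3-dipolar cycloaddition of an azide to an alkyne.

The ethyl member and the vinyl member alike have two separate molecules on the left-hand side: an azide with the chain N3, N8, N5, and a terminal alkyne whose triple bond joins C7 to C9. C9 carries a hydrogen, and C7 carries a methylene group that links it to a pyridine ring. The azide chain is drawn with a positive formal charge on N8 and a negative one on N5. The right-hand side of each reaction is a single neutral molecule, a triazole, whose ring of five atoms runs N3, N8, N5, C9, C7. Two bonds stand there that the left-hand side lacks: N3-C7 forms and N5-C9 forms, and these close the ring. The triple bond C7-C9 is gone as such, and C7 and C9 are neighbours in the ring. The one group that is changed is the substituent on N3: an ethyl group in the ethyl member, a vinyl group in the vinyl member. On the left-hand side this group is bonded directly to N3, the azide chain's end, an atom that gains a bond. On the right-hand side it is bonded to the same N3, now a ring atom between N8 and C7.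

Right-hand side less left-hand side, taken between the separate, relaxed molecules of the two sides: that is either member's reaction energy; the four numbers rest on the structures optimised at B3LYP-D3(BJ)/def2-SVP; the four reaction energies are electronic energies, computed for the gas phase; which member has the lower, that is the more negative, reaction energy is said only for differences above 1.0 kcal/mol.

The ethyl member has a reaction energy of -78.2 kcal/mol at B3LYP-D3(BJ)/def2-SVP, the vinyl member one of -72.7 kcal/mol; the two differ by 5.5 kcal/mol, with the ethyl member the lower.

The ethyl member's reaction energy at ωB97M-V/def2-TZVP amounts to -77.9 kcal/mol, the vinyl member's to -72.6 kcal/mol; the ethyl member's reaction energy is the lower of the two, by 5.3 kcal/mol.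

The difference, the vinyl member's reaction energy less the ethyl member's, is itself a reaction energy: that of a formal exchange, the vinyl member's reaction run forwards and the ethyl member's run backwards.

The shifts from B3LYP-D3(BJ)/def2-SVP to ωB97M-V/def2-TZVP are +0.3 kcal/mol (the ethyl member) and +0.1 kcal/mol (the vinyl member); the difference reads +5.5 kcal/mol at B3LYP-D3(BJ)/def2-SVP and +5.3 kcal/mol at ωB97M-V/def2-TZVP and so changes by 0.2 kcal/mol.

In this class, where 420 pairs of 327 reactions are counted, the median shift of a reaction energy is 0.6 kcal/mol in size, the median change of a difference 0.4 kcal/mol; eight in ten differences change by 0.8 kcal/mol or less; a lower member can be named at B3LYP-D3(BJ)/def2-SVP in 264 pairs: at ωB97M-V/def2-TZVP the same member is lower in 237, the other in none, and the call is too close in 27; this pair is part of that count.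

Given a further pair from this class, estimate the difference at ωB97M-V/def2-TZVP by the one at B3LYP-D3(BJ)/def2-SVP; eight times out of ten the two lie within 0.8 kcal/mol; the lower member stays the lower in 237 of 264 pairs that can be ranked; single reaction energies are shifted more, but less than twice as much: 0.6 kcal/mol against 0.4 kcal/mol in the median; the accuracy of either level is not what these counts test.

For this pair the rule is off by 0.2 kcal/mol, a miss within the 0.8 kcal/mol that covers eight pairs in ten; the ethyl member stays the lower member, at B3LYP-D3(BJ)/def2-SVP and at ωB97M-V/def2-TZVP.

How often such an estimate holds was counted on some computed cases of the class; for further cases it may hold less often.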